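`C[CH:4](C)[CH:3]=O.C[CH:5](C)O`

To find the bonds that have to be made and broken, H5-C4, C5-C3, C5-H5 and C4-C3, you read them off this reaction: `C[CH:4](C)[CH:3]=O.C[CH:5](C)O>>C[C:5](C)(O)[CH:3]=O.C[CH2:4]C`. The bonds that change in this step: a carbon-carbon bond forms, a carbon-hydrogen bond forms, a carbon-carbon bond breaks and a carbon-hydrogen bond breaks; the members of its class, steps that start from two molecules, drawn from a public data set and recomputed here, share this pattern. The sorting looks at the changing bonds and at which of them share an atom, at nothing beyond in the molecules; the members hold up to 10 non-hydrogen atoms.

Now, what are you looking at? One partner is isobutyraldehyde, `C[CH:4](C)[CH:3]=O`. C3 is its aldehyde carbon: it carries a double bond to oxygen and one hydrogen, and it is joined to C4. C4 bears two methyl groups and one hydrogen of its own. The other partner is isopropanol, `C[CH:5](C)O`. C5 is its alcohol carbon, and it bears two methyl groups, a hydroxyl group and the hydrogen H5.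

Which bonds are lost? In the alcohol, C5-H5 breaks; in the aldehyde, C4-C3 breaks. And what takes their place? H5-C4 forms, which puts the hydrogen from C5 onto C4, and C5-C3 forms, which links the alcohol carbon to the aldehyde carbon. How many atoms take part in all this? Four: at the saddle point, C5, H5, C4 and C3 form a ring of four atoms.

What do you have at the end? You have two new molecules. In `C[C:5](C)(O)[CH:3]=O`, C5 now bears the aldehyde group beside its hydroxyl group and two methyl groups. In propane, `C[CH2:4]C`, C4 now bears the former H5 as its second hydrogen.

B3LYP-D3(BJ)/def2-SVP for energies, geometries and harmonic frequencies alike, ideal gases at 298.15 K and 1 atm each; in this class two molecules meet at the saddle point, and barriers count from the separated molecules. Three terms lead from the electronic barrier to the free energy of activation: zero-point energy, thermal enthalpy, and minus the temperature times the entropy, each as a change. This step's barrier is 75.3 kcal/mol in electronic energy and 85.8 kcal/mol in free energy: a correction of +10.5 kcal/mol. At the saddle point the two partners travel and tumble as one body; the free motion that is lost shows in the entropy term, +12.1 kcal/mol by itself. Counted over 85 of the class's steps, the correction has a median of +9.8 kcal/mol; the middle four fifths reach from +8.4 kcal/mol to +11.1 kcal/mol; the step told here lies inside that range. An estimate for a further step of the class: its electronic barrier and 9.8 kcal/mol on top, give or take 1.4 kcal/mol; at least four counted steps in five bear that out. Tried on this step: 75.3 kcal/mol and 9.8 kcal/mol add up to 85.1 kcal/mol; the calculation gives 85.8 kcal/mol: 0.7 kcal/mol off, inside the margin.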